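Here is the step on the board today, and I want you to read it from left to right: `CC(=O)[CH:8]=[N+:6]=[N-:2].CCC[C:9](C)=[CH2:7]>>CCC[C@:9]1(C)[C@H:8](C(C)=O)[N:6]=[N:2][CH2:7]1`. What strikes the forecaster on seeing these structures? The forecaster reasoned that the acetyl group would draw electrons out of the diazo unit, and that the alkene with only its alkyl groups would be mildly rich in electrons. The forecaster judged that orbital match modest, so the barrier should not be low. Now look at C9, which carries a methyl and a propyl group. The forecaster argued that forming C8-C9 at such a substituted centre would raise the barrier further.

What about the lengths of the two new bonds? The forecaster reasoned that the substituents on C9 would hold C8-C9 back somewhat. The two partial bonds should then end up of comparable length, with C8-C9 slightly shorter than N2-C7. And where on the path should the saddle point sit? Both bonds would be only partly formed, while the alkene would already have lost much of its double-bond character. The forecaster concluded that the transition state would be central.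

Now turn to the drawing and then to the calculation. The step drawn here, read from left to right, is a 1,3-dipolar cycloaddition of a diazo compound to an alkene. Partner A is `CC(=O)[CH:8]=[N+:6]=[N-:2]`, which bears N2, N6 and C8, and partner B is `[CH2:7]=[C:9](C)CCC`, which bears C7 and C9. C8-C9 and N2-C7 are the two new bonds, and they close a five-membered ring of C8, N6, N2, C7 and C9. C8-N6 drops to a single bond, and C9-C7 drops to a single bond.

How many stages does the path have? The path runs in one stage, and the saddle point on it has a single imaginary frequency of 452i cm-1. For the finished ring, the calculation arrives at C8-C9 measuring 1.57 Å at the product end of the path and N2-C7 measuring 1.48 Å. Go back now to the saddle point, where the optimised structure has C8-C9 measuring 2.28 Å at the transition state. The forecast of 2.30 Å for C8-C9 turned out 0.02 Å too long, which counts as a hit. The other new bond stands with N2-C7 measuring 2.12 Å. The forecast of 2.40 Å for N2-C7 turned out 0.28 Å too long.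

How far have these bonds come? Here you need one convention: bond orders are Wiberg bond orders in the IAO basis and charges are IAO charges, at B3LYP-D3(BJ)/def2-SVP. The saddle point carries a C8-C9 bond order of 0.34 at the transition state and an N2-C7 bond order of 0.39. The two forming bonds have made 38% of their change in bond order on average. The blind forecast that the transition state would be central does not hold: this is an early transition state. As for the balance between the two, at the transition state, N2-C7 and C8-C9 are about equally far along, with a synchronicity of 0.96 at the transition state.

What about the frontier orbitals? The gap from the HOMO of partner B to the LUMO of partner A at B3LYP-D3(BJ)/def2-SVP, 4.5 eV, is smaller than the gap from the HOMO of partner A to the LUMO of partner B at B3LYP-D3(BJ)/def2-SVP, 7.4 eV. And the charge passing between the partners? Partner B has given up 0.03 e of charge at the transition state, and partner A has taken up 0.03 e of charge at the transition state.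

Now for the energies, and note the convention: unless something else is named, barriers are counted from the separated molecules and given in electronic energy with zero-point energy, in the gas phase, at ωB97M-V/def2-TZVP//B3LYP-D3(BJ)/def2-SVP. What does it cost to bend the partners? The electronic distortion energy of partner A at B3LYP-D3(BJ)/def2-SVP in the gas phase, 26.2 kcal/mol, is larger than that of partner B, 11.2 kcal/mol. Set against that cost, the calculation has an electronic interaction energy of -20.1 kcal/mol between the two distorted partners at the transition state at B3LYP-D3(BJ)/def2-SVP in the gas phase. For the overall balance of the step, it arrives at a reaction energy that comes to -26.2 kcal/mol in electronic energy with zero-point energy between the separate, relaxed molecules of the two sides at ωB97M-V/def2-TZVP//B3LYP-D3(BJ)/def2-SVP in the gas phase. How high is the climb? The geometry calculation alone offers a barrier of 17.4 kcal/mol in electronic energy above the separated molecules at B3LYP-D3(BJ)/def2-SVP in the gas phase. The figure to judge is a barrier of 23.1 kcal/mol in electronic energy with zero-point energy above the separated molecules at ωB97M-V/def2-TZVP//B3LYP-D3(BJ)/def2-SVP in the gas phase. The blind forecast of 21.0 kcal/mol for the barrier in electronic energy with zero-point energy above the separated molecules at ωB97M-V/def2-TZVP//B3LYP-D3(BJ)/def2-SVP in the gas phase turned out 2.1 kcal/mol too low.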